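Nothing here is taken on trust, and the named atoms open the case: `O=CC[NH:7][CH:9]=O>>[H][H].O=CC[N:7]=[C:9]=O`. That drawing is the first reaction, and two of its atoms carry labels. N7 is a nitrogen with three neighbours: the hydrogen H7, the carbon C9 and an unlabelled methylene carbon. C9 is the carbon of a formyl group: it has a double bond to an oxygen, a single bond to N7 and the hydrogen H9. H7 sits on N7 and H9 sits on C9, two neighbouring atoms. Read along the chain, the reactant is a formamide whose nitrogen carries a methylene group, and that methylene group ends in an aldehyde group. That makes two carbonyl groups, one at each end of a chain of six heavy atoms. Count the bonds to hydrogen: one on the aldehyde carbon, two on the methylene carbon, one on N7, one on C9, five in all.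

Now take the atoms across the arrow. C9-H9 breaks. N7-H7 breaks. H7-H9 forms, and the two hydrogens leave as one molecule of hydrogen. N7-C9 rises to a double bond, and C9 keeps its oxygen, which gives the isocyanate group of `O=[C:9]=[N:7]CC=O`. The reacting atoms N7, H7, H9 and C9 form a ring of four atoms at the saddle point. What is there at the end that was absent at the start? A hydrogen-hydrogen bond, and a nitrogen with two neighbours where there were three. Does anything touch the aldehyde group? The drawing answers: its carbon, its oxygen and its hydrogen stand unchanged on the right. A sceptic checks the hydrogens across the arrow as well: five on the left, and on the right two in the hydrogen molecule and three in the isocyanate, one on the aldehyde carbon and two on the methylene carbon.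

A fresh group of labels belongs to the next drawing: `[H]/N=[CH:12]/[CH2:3]/[C:6](=N\[H])[O:11]C>>N=[C:6]=[CH2:3].[H]/N=[CH:12]/[O:11]C`. This is the second reaction, and here four atoms carry labels. C12 is the carbon of an imine group: it has a double bond to a nitrogen that bears one hydrogen, a hydrogen of its own and a single bond to C3. C3 is a methylene carbon, placed between C12 and C6. C6 is the carbon of an imidate group: it has a double bond to a second nitrogen, again with one hydrogen on it, a single bond to C3 and a single bond to O11. O11 is the oxygen of a methoxy group, tied to C6 on one side and to a methyl carbon on the other. Seven heavy atoms stand in this molecule, and the bonds to hydrogen come to eight: one on each of the two nitrogens, one on C12, two on C3, three on the methyl carbon.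

Across the arrow, C6-O11 breaks and C3-C12 breaks. C12-O11 forms, and the methoxy group now sits on C12. C3-C6 rises to a double bond. The reacting atoms C3, C6, O11 and C12 form a ring of four atoms at the saddle point. Two molecules stand at the end: the ketenimine `[CH2:3]=[C:6]=N`, with C6 double-bonded to both C3 and its nitrogen, and the methyl formimidate `[H]/N=[CH:12]/[O:11]C`, where C12 has its imine nitrogen and now O11. The seven heavy atoms divide three and four. What is there at the end that was absent at the start? A carbon-carbon double bond, and a methoxy group on a different carbon. Does either nitrogen change partners? The imidate nitrogen stays on C6 with its hydrogen, and the imine nitrogen stays on C12 in the same way. Every hydrogen ends on the atom that carried it at the start.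

Set the two drawings side by side and check what really repeats. Each has one molecule on the left and two on the right. Both reactants are open chains, and all the products are open too; each ring of four atoms belongs to the reacting atoms alone. Each reaction ends with a new double bond between two heavy atoms. The methylene carbon of the first reaction stands outside the bonds that change. In the second reaction the methylene carbon is C3, and two of the changing bonds end on it. The first reaction has a nitrogen, a carbon and two hydrogens among its reacting atoms; the second reaction has three carbons and one oxygen. The first reactant carries two oxygens and one nitrogen, the second one oxygen and two nitrogens. The first reaction strips two atoms off a chain and leaves the chain whole. The second reaction cuts the chain in two and hands a methoxy group across the cut.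

A sceptic asks on what grounds these two molecules stand side by side at all: in the first reaction a hydrogen is among the atoms whose bonds form or break, in the second reaction none is; both start from one molecule and end as more than one; the two are paired because their electronic barriers lie within 5.0 kcal/mol, their heavy atoms within three, they share no molecule and are not of one class.

Every atom in both drawings is formally neutral, and each left side is one uncharged molecule. All barriers here stand at ωB97M-V/def2-TZVP on geometries from B3LYP-D3(BJ)/def2-SVP in the gas phase; each barrier is counted from the minimum at the reactant end of the path. Temperature 298.15 K; zero-point and thermal terms from a frequency calculation at B3LYP-D3(BJ)/def2-SVP. Now the formamide that sheds its two hydrogens, then the imidate that hands over its methoxy group. The barrier of the first reaction, kind by kind, in kcal/mol: 87.1 (electronic energy), 80.4 (with zero-point energy), 80.5 (enthalpy), 80.6 (free energy, harmonic, 1 atm), 80.4 (free energy, low modes after Grimme, 1 M). From electronic energy to free energy, the second reaction's barrier in kcal/mol reads 85.9 (electronic energy), 82.9 (zero-point energy added), 82.6 (enthalpy), 83.9 (free energy, harmonic, 1 atm), 83.6 (free energy, low modes after Grimme, 1 M).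

Look again at the left side of each arrow, where one molecule stands. A move of the standard state from 1 atm to 1 M changes neither free-energy barrier: one species goes in and one saddle point comes out in each reaction. What is left of the last step once the standard state is set aside, -0.2 in the first reaction and -0.3 kcal/mol in the second, is the low modes' treatment after Grimme. The first reaction's barrier is the higher by 1.2 kcal/mol in electronic energy and the lower by 3.2 kcal/mol in free energy (low modes after Grimme, 1 M): the two have changed places. Zero-point energy changes the first reaction's barrier less the second's by -3.7, the step to enthalpy by +0.4, the step to free energy by -1.2 and the last step by +0.1 kcal/mol: -4.4 kcal/mol in all, from +1.2 kcal/mol in electronic energy to -3.2 kcal/mol in free energy (low modes after Grimme, 1 M); a plus raises the first reaction's barrier against the second's. The largest of the four parts is that of zero-point energy; among pairs of this kind (a hydrogen at the changing bonds in one reaction alone; both from one molecule to more than one) drawn as this one is, computed alike, in which one step leads at all, it is that step in 81 of every 100. With zero-point energy the first reaction's barrier changes by -6.7 and the second reaction's by -3.0 kcal/mol: the lower step, by 3.7 kcal/mol, is the first reaction's.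

C9-H9 sits at the formyl end of the reactant, on the carbon that also carries the carbonyl oxygen and the bond to N7. The first reaction has five modes above 2,500 cm-1 in the reactant and three at the saddle point; the second has eight and eight; in both the first count equals the number of bonds to hydrogen atoms; in the first reaction two bonds to hydrogen break, C9-H9 and N7-H7, and two such modes are missing at the saddle point; in the second reaction none breaks and none is missing. For the formamide and the imidate alike, the split runs between the bonds to hydrogen and everything else: the modes above 2,500 cm-1 move the first reaction's barrier by -9.4 and the second's by +0.8 kcal/mol: the first reaction's part is the lower by 10.2 kcal/mol; all other modes together move the first's by +2.7 and the second's by -3.8 kcal/mol. For the pair drawn here, the formamide that sheds two hydrogens beside the imidate that hands a methoxy group across, the zero-point step is the lower where a hydrogen is among the atoms whose bonds form or break, as in 82 of 100 pairs of this kind; here every pair of the kind is counted, whichever step leads, and only the two zero-point steps are compared. The modes above 2,500 cm-1 are the stretches of the bonds to hydrogen; in the first reaction the two bonds to hydrogen that break have no such stretch at the saddle point, and these stretches' zero-point energy comes off the barrier; of the 10.2 kcal/mol that the modes above 2,500 cm-1 put between the two zero-point steps, all other modes together take back 6.5 kcal/mol.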